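Notes to self, one step and one set of structures: `Clc1ccc([C:7](/[CH:10]=[CH:1]\[CH:4]=[CH2:6])=[CH:9]/[CH:3]=[CH2:2])cc1>>Clc1ccc([C:7]2=[CH:10]/[CH:1]=[CH:4]\[CH2:6][CH2:2]/[CH:3]=[CH:9]\2)cc1`

C6-C2 has to be made, joining the two methylene ends of the chain, and no bond is broken outright. Counting along the chain, the carbons run C6, C4, C1, C10, C7, C9, C3, C2, and C7 carries the chlorophenyl group. C6-C4, C1-C10, C7-C9 and C3-C2 each drop to a single bond, while C4-C1, C10-C7 and C9-C3 each rise to a double bond. The ring drawn in the product has eight atoms, all of them carbons of that chain, and the chlorophenyl group stays on C7.

As drawn, from left to right, this step is an 8 pi electrocyclic ring closure of an octatetraene. The barrier is counted from the lowest conformer of the tetraene; the reactant end of the computed path is a coiled form of the chain that lies above that conformer, so a height counted from that end is smaller and is not the barrier of the reaction.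

The saddle point and the minima on both sides were optimised at B3LYP-D3(BJ)/def2-SVP, and every other level here is a single point on those structures. What needs pinning down: how high is the barrier at that level, what does the reaction energy come to, and how far do both numbers move when only the single-point level changes?

Unless the sentence names something else, read every energy as electronic energy at B3LYP-D3(BJ)/def2-SVP in the gas phase and every barrier as measured from the reactant at its lowest located minimum. For the climb to the saddle point, the calculation finds a barrier that comes to 12.6 kcal/mol above the reactant at its lowest located minimum, in electronic energy at B3LYP-D3(BJ)/def2-SVP in the gas phase. The step from chain to ring carries a -14.2 kcal/mol reaction energy between the reactant and the product, each at its lowest located minimum, in electronic energy at B3LYP-D3(BJ)/def2-SVP in the gas phase.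

Now the basis set, with the functional kept: how far does that swap move the numbers? This single point returns a barrier that comes to 13.6 kcal/mol above the reactant at its lowest located minimum, in electronic energy at B3LYP-D3(BJ)/def2-TZVP//B3LYP-D3(BJ)/def2-SVP in the gas phase. Chain to ring, it has a -10.7 kcal/mol reaction energy between the reactant and the product, each at its lowest located minimum, in electronic energy at B3LYP-D3(BJ)/def2-TZVP//B3LYP-D3(BJ)/def2-SVP in the gas phase. Going from B3LYP-D3(BJ)/def2-SVP to B3LYP-D3(BJ)/def2-TZVP//B3LYP-D3(BJ)/def2-SVP, in electronic energy in the gas phase, moves the barrier, counted from the reactant at its lowest located minimum, by 1.0 kcal/mol: the two values count as about the same.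

The next single point changes the basis set and leaves off the dispersion term as well. What comes out this time? The saddle point stands at a barrier that comes to 14.3 kcal/mol above the reactant at its lowest located minimum, in electronic energy at B3LYP/6-31G(d)//B3LYP-D3(BJ)/def2-SVP in the gas phase. The step from chain to ring has a -12.6 kcal/mol reaction energy between the reactant and the product, each at its lowest located minimum, in electronic energy at B3LYP/6-31G(d)//B3LYP-D3(BJ)/def2-SVP in the gas phase. Going from B3LYP-D3(BJ)/def2-SVP to B3LYP/6-31G(d)//B3LYP-D3(BJ)/def2-SVP, in electronic energy in the gas phase, raises the barrier, counted from the reactant at its lowest located minimum, by 1.7 kcal/mol.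

Last, another functional on the basis set of the geometry's own level: what happens to the two numbers there? Here the calculation has a barrier that comes to 11.6 kcal/mol above the reactant at its lowest located minimum, in electronic energy at PBE0-D3(BJ)/def2-SVP//B3LYP-D3(BJ)/def2-SVP in the gas phase. Chain to ring comes out as a -19.8 kcal/mol reaction energy between the reactant and the product, each at its lowest located minimum, in electronic energy at PBE0-D3(BJ)/def2-SVP//B3LYP-D3(BJ)/def2-SVP in the gas phase. Going from B3LYP-D3(BJ)/def2-SVP to PBE0-D3(BJ)/def2-SVP//B3LYP-D3(BJ)/def2-SVP, in electronic energy in the gas phase, moves the barrier, counted from the reactant at its lowest located minimum, by 1.0 kcal/mol: the two values count as about the same.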